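Start with the drawings. The dipole `[CH2:8]=[N+:1]1CCC(=O)[N-:5]1` has a bare methylene end, C8, on N1, and N5 sits in the ring next to the carbonyl. The partner is a terminal alkyne: `[CH:9]#[C:2]COC` in the methoxymethyl member, `[CH:9]#[C:2]OC` in the methoxy member. C9 carries only hydrogen. The group that varies stands on C2, where a new bond forms. In the methoxy member the oxygen is bonded directly to C2, and in the methoxymethyl member a saturated carbon stands between that oxygen and C2. The methoxymethyl member as drawn: `O=C1CC[N+:1](=[CH2:8])[N-:5]1.COC[C:2]#[CH:9]>>COC[C:2]1=[CH:9][CH2:8][N:1]2CCC(=O)[N:5]21`. In both members two bonds form, C8-C9 and N5-C2.

From these structures the forecaster reasoned that an oxygen on C2 would push electron density into the triple bond. It expected this push to raise the alkyne's occupied frontier orbital toward the dipole's empty orbital. The forecaster thought that the saturated carbon in the methoxymethyl member would insulate the oxygen and leave only a weak inductive pull. It concluded that the methoxy member would have the lower barrier, and it guessed how wide the gap would be.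

Unless something else is named, barriers are counted from the separated molecules and given in electronic energy, in the gas phase, at ωB97M-V/def2-TZVP//B3LYP-D3(BJ)/def2-SVP. The blind forecast that the methoxy member would have the lower barrier holds: the barrier in electronic energy above the separated molecules at ωB97M-V/def2-TZVP//B3LYP-D3(BJ)/def2-SVP in the gas phase for the methoxymethyl member, 7.5 kcal/mol, is higher than that for the methoxy member, 6.1 kcal/mol. On the size of the gap, the blind forecast of 3.0 kcal/mol for the gap by which the methoxy member would lie below the other, both barriers taken in electronic energy above the separated molecules at ωB97M-V/def2-TZVP//B3LYP-D3(BJ)/def2-SVP in the gas phase, came out 1.6 kcal/mol too large, which counts as a hit. In the calculation, the barrier in electronic energy above the separated molecules at ωB97M-V/def2-TZVP//B3LYP-D3(BJ)/def2-SVP in the gas phase of the methoxy member lies 1.4 kcal/mol below that of the methoxymethyl member.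

Now the transition states. The bond orders are of Wiberg's kind, in the IAO basis and the charges are IAO charges, at B3LYP-D3(BJ)/def2-SVP. The bond to look at then is N5-C2, the new bond at the carbon that carries the group. N5-C2 stands at 20% of its change in bond order at the transition state of the methoxymethyl member, and N5-C2 stands at 15% of its change in bond order at the transition state of the methoxy member. Then the other new bond, at the carbon with only hydrogen: the share of its change in bond order that C8-C9 has made at the transition state of the methoxymethyl member, 35%, and that at the transition state of the methoxy member, 34%, are about the same. Within the methoxy member, C8-C9 is further along than N5-C2 at the transition state of the methoxy member. The transition state is early in both members. As for where the step ends, the reaction energy in electronic energy between the separate, relaxed molecules of the two sides at ωB97M-V/def2-TZVP//B3LYP-D3(BJ)/def2-SVP in the gas phase for the methoxymethyl member, -60.5 kcal/mol, is higher than that for the methoxy member, -66.1 kcal/mol.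

Charges at the transition state next, beginning with the atom that carries the group. The charge on C2 at the transition state of the methoxy member, 0.21 e, is more positive than that at the transition state of the methoxymethyl member, 0.00 e. At the terminal alkyne carbon, the charge on C9 at the transition state of the methoxy member, -0.35 e, is more negative than that at the transition state of the methoxymethyl member, -0.27 e. Then the nitrogen that bonds to C2: the charge on N5 at the transition state of the methoxymethyl member, -0.31 e, is more positive than that at the transition state of the methoxy member, -0.36 e. Does the charge on N5 at the transition state go along with the barrier here?

In this pair the lower barrier in electronic energy above the separated molecules at ωB97M-V/def2-TZVP//B3LYP-D3(BJ)/def2-SVP in the gas phase goes with the more negative charge on N5 at the transition state.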